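How do I think through the step `O[C:7](O)=[O:5].[H]/N=[C:2](/C)[CH:6](C)C>>[H]/N=[C:2](/C)[O:5][C:7](O)(O)[CH:6](C)C`, from the structures to the barrier?

Begin with the ring of atoms in which the bonds change: the reacting atoms form a ring of four atoms, C2, C6, C7 and O5. Partner A is `[H]/N=[C:2](/C)[CH:6](C)C`, which bears C2 and C6, and partner B is `[O:5]=[C:7](O)O`, which bears O5 and C7. In partner A, C2 carries a methyl group and a double bond to nitrogen, and it is joined to C6, which carries two methyl groups and a hydrogen. In partner B, C7 carries two hydroxyl groups and a double bond to O5.

Now compare the two sides of the arrow. C6-C7 forms, C2-O5 forms, C6-C2 breaks, and C7-O5 drops to a single bond. So C6, with its methyl groups, leaves C2 and ends up on C7, while O5 ends up bridging C2 and C7.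

That leaves some open questions. Does an intermediate stand between the two sides? How stretched is the ring at the saddle point? Along the path the bonds change in one stage, and the optimised saddle point has C6-C7 at 2.34 Å and C2-O5 at 1.68 Å and C6-C2 at 2.17 Å at the transition state. The breaking bond starts from a C6-C2 distance of 1.53 Å at the reactant end of the path. The forming bonds end at a C6-C7 distance of 1.54 Å at the product end of the path and a C2-O5 distance of 1.38 Å.

How far has each bond come? Bond orders are Wiberg bond orders in the IAO basis and charges are IAO charges, at B3LYP-D3(BJ)/def2-SVP. C6-C7 stands at 25% of its change in bond order at the transition state, and C6-C2 stands at 62% of its change in bond order. Comparing those two, at the transition state, C6-C2 is further along than C6-C7. For the remaining new bond, C2-O5 stands at 52% of its change in bond order at the transition state. The three forming and breaking bonds have made 46% of their change in bond order on average, and this is a central transition state.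

Which partner gives electrons? Partner B has given up 0.12 e of charge at the transition state, and partner A has taken up 0.12 e of charge at the transition state. The migrating atom carries -0.11 e on C6 at the reactant end of the path and -0.28 e on C6 at the transition state.

How high is the climb? Energies are given in electronic energy at ωB97M-V/def2-TZVP//B3LYP-D3(BJ)/def2-SVP in the gas phase, unless something else is named, and a barrier is counted from the separated molecules. The calculation gives a 99.9 kcal/mol barrier in electronic energy above the separated molecules at ωB97M-V/def2-TZVP//B3LYP-D3(BJ)/def2-SVP in the gas phase.

What does it cost to bend each partner into shape? The electronic distortion energy of partner B at B3LYP-D3(BJ)/def2-SVP in the gas phase, 15.4 kcal/mol, is smaller than that of partner A, 71.9 kcal/mol. And how does that cost stand beside the interaction of the partners? The 71.9 kcal/mol of electronic energy to distort partner A, the 15.4 kcal/mol of electronic energy to distort partner B and the electronic interaction energy of 4.7 kcal/mol between them add up to the barrier of 92.0 kcal/mol in electronic energy above the separated molecules at B3LYP-D3(BJ)/def2-SVP in the gas phase.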